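`Fc1cccc([C:3]#[N+:6][O-:8])c1.FC(F)(F)[C:1]#[CH:4]>>Fc1cccc(-[c:3]2[n:6][o:8][c:1](C(F)(F)F)[cH:4]2)c1`

`Fc1cccc([C:3]#[N+:6][O-:8])c1.CO[C:1]#[CH:4]>>CO[c:1]1[o:8][n:6][c:3](-c2cccc(F)c2)[cH:4]1`

The two reactions shown share their class: either one, taken from left to right as drawn, is a 1,3-dipolar cycloaddition of a nitrile oxide to an alkyne.

One group tells the two drawings apart: the trifluoromethyl member has a trifluoromethyl group on C1, and the methoxy member has a methoxy group there, joined through its oxygen. On the left of each reaction stand two molecules. One of them is common to both members: a fluorophenyl ring on C3 of the chain C3, N6, O8, with a triple bond C3-N6, a formal plus charge on N6 and a formal minus charge on O8. The other is the alkyne, with a triple bond C4-C1; C4 carries a hydrogen, and C1 carries the group that is changed. On the right of each reaction stands one molecule, a five-membered ring made of C3, N6, O8, C1 and C4, with the formal charges gone. Two bonds form, in both members alike: C3-C4 and O8-C1. Neither member has a bond that breaks outright. What the right-hand side has lost is the two triple bonds: C3-N6 and C4-C1 are ring bonds there. The changed group sits directly on C1, an atom whose bonds change, on both sides. On the left, C4 is the partner of C1 in the triple bond. On the right, the group is a ring substituent, and O8 and C4 are the ring neighbours of C1.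

Lower means further towards the negative; at 1.0 kcal/mol or less apart, two reaction energies are too close to call; for both members the reaction energy is taken between the separate, relaxed molecules of the two sides, right-hand side less left-hand side; the same structures, those optimised at B3LYP-D3(BJ)/def2-SVP, are used at both levels; the reaction energies compared are electronic ones, for the gas phase.

At B3LYP-D3(BJ)/def2-SVP the reaction energy of the trifluoromethyl member is -83.5 kcal/mol and that of the methoxy member -91.0 kcal/mol; the difference comes to 7.5 kcal/mol, and the lower value belongs to the methoxy member.

The trifluoromethyl member's reaction energy at ωB97M-V/def2-TZVP amounts to -86.9 kcal/mol, the methoxy member's to -95.4 kcal/mol: a difference of 8.5 kcal/mol, and the methoxy member lies lower.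

Subtracting the trifluoromethyl member's reaction energy from the methoxy member's gives the energy of a formal exchange: the methoxy member's reaction forwards, the trifluoromethyl member's backwards.

As the level changes, the trifluoromethyl member's reaction energy shifts by -3.4 kcal/mol, the methoxy member's by -4.4 kcal/mol; the difference between the two changes by 1.0 kcal/mol, from -7.5 kcal/mol to -8.5 kcal/mol.

In this class, where 245 pairs of 172 reactions are counted, this change of level shifts a reaction energy by 3.2 kcal/mol and the difference within a pair by 0.5 kcal/mol, median sizes; in eight pairs out of ten the difference changes by at most 1.1 kcal/mol; of 156 pairs with a lower member at B3LYP-D3(BJ)/def2-SVP, that member is still the lower at ωB97M-V/def2-TZVP in 135, the other one in none, and the call is too close in 21; this pair was itself counted for the class.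

If a pair is a new one of this class, the difference at ωB97M-V/def2-TZVP can be put equal to the one at B3LYP-D3(BJ)/def2-SVP, a rule that is off by 1.1 kcal/mol or less eight times out of ten; in 135 of the 156 ranked pairs the lower member stays the same; single reaction energies are shifted at least twice as much, 3.2 kcal/mol against 0.5 kcal/mol in the median; whether either level is right in itself, these counts do not say.

Held against that rule, this pair's difference changes by 1.0 kcal/mol, within the rule's 1.1 kcal/mol; and the methoxy member keeps the lower reaction energy from B3LYP-D3(BJ)/def2-SVP to ωB97M-V/def2-TZVP.

How often such an estimate holds was counted on some computed cases of the class; for further cases it may hold less often.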